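Which bonds have to be made and which broken? Read them off the reaction itself: `C[C:4]#[N+:6][N-:3][C:2](c1ccncc1)=[CH2:1]>>C[C:4]1=[N:6][N:3]=[C:2](c2ccncc2)[CH2:1]1`. As drawn, from left to right, this step is a 1,5-electrocyclisation of an N-vinyl nitrile imine.

You need exactly one new bond between atoms that are apart in the reactant: C4-C1 forms. C4 is the nitrile carbon, and C1 is the methylene end of the vinyl group. Is anything broken outright? No: every atom stays bonded to the neighbours it starts with, and the remaining changes are changes of bond order. Take the chain in the reactant as drawn. It runs from a methyl group to C4, on through a triple bond to N6, which carries the formal plus charge, then through a single bond to N3, which carries the formal minus charge, then through a single bond to C2, and through a double bond to C1. C2 also bears a pyridine ring, attached through the ring carbon opposite the pyridine nitrogen. What happens along the chain? C4-N6 drops to a double bond. N3-C2 rises to a double bond. C2-C1 drops to a single bond. N3-N6 is drawn as a single bond on both sides. And the formal charges? Both are gone in the product, which is neutral as drawn. What is new in it is a ring of five atoms, C1, C2, N3, N6 and C4, with the two nitrogens adjacent. C1 is now a ring methylene carrying two hydrogens, between C2, which bears the pyridine ring, and C4, which bears the methyl group.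

Both barriers are electronic energies in the gas phase, counted from the reactant at its lowest located minimum, on geometries from B3LYP-D3(BJ)/def2-SVP. 17.8 kcal/mol at B3LYP-D3(BJ)/def2-SVP, 16.5 kcal/mol at B3LYP-D3(BJ)/def2-TZVP: this step's barrier moves by -1.3 kcal/mol between the two. That move has a median of -1.2 kcal/mol in its class (99 steps computed alike) and runs from -1.5 kcal/mol to -0.8 kcal/mol in eight of ten: this step lies inside that span. A next step of this class computed alike: its barrier at B3LYP-D3(BJ)/def2-SVP plus the class's median, give or take 0.4 kcal/mol, is what to expect at B3LYP-D3(BJ)/def2-TZVP: it held in eight of ten or more of these steps. For this step too the sum came within the allowance: 16.6 kcal/mol, 0.1 kcal/mol from its barrier at B3LYP-D3(BJ)/def2-TZVP; without the median added the miss is 1.3 kcal/mol; this step is itself among the 99 steps counted.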